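`C/[C:1](C(=O)C(F)(F)F)=[S+:6]\[O-:8].C[C:4]#[C:2]C=O`

Five reacting atoms, C1, S6, O8, C4 and C2, make up the ring in which the bonds change at the saddle point of `C/[C:1](C(=O)C(F)(F)F)=[S+:6]\[O-:8].C[C:4]#[C:2]C=O>>C[C@@:1]1(C(=O)C(F)(F)F)[S:6][O:8][C:4](C)=[C:2]1C=O`. As drawn, from left to right, this step is a 1,3-dipolar cycloaddition of a sulfine (a thiocarbonyl oxide) to an alkyne. This sulfine has two forms, and this step starts from the one with the larger group on carbon across from the oxygen; its barrier and reaction energy count from that form alone.

In the sulfine, C1 carries a methyl group and a trifluoroacetyl group and is joined by a double bond to S6, which bears a formal positive charge; O8, bound to S6, bears the formal negative charge. In the alkyne, C4 carries a methyl group and C2 a formyl group. Two bonds form: C1-C2 closes one side of the new ring, and O8-C4 closes the other. C1-S6 drops to a single bond. C2-C4, a triple bond in the alkyne, stands as a double bond in the product. In the product C1 is a stereocentre: its four neighbours are the methyl carbon, the trifluoroacetyl carbon, S6 and C2.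

The geometries come from one level: the saddle point and the minima on both sides were optimised at B3LYP-D3(BJ)/def2-SVP. Two further levels, M06-2X/6-311+G(d,p) and ωB97X-D/def2-SVP, enter as single points on those geometries. How high is the barrier to this ring closure at the level of the geometry? How far does the figure differ at each of the two single-point levels, and what reaction energy does each level give?

Here the level is B3LYP-D3(BJ)/def2-SVP in the gas phase, energies are told in electronic energy and a barrier is measured from the separated molecules, save where something else is named. From B3LYP-D3(BJ)/def2-SVP to M06-2X/6-311+G(d,p)//B3LYP-D3(BJ)/def2-SVP the barrier, counted from the separated molecules, rises by 4.4 kcal/mol; both barriers are in electronic energy in the gas phase. For the second single-point level, from B3LYP-D3(BJ)/def2-SVP to ωB97X-D/def2-SVP//B3LYP-D3(BJ)/def2-SVP the barrier, counted from the separated molecules, rises by 5.5 kcal/mol; both barriers are in electronic energy in the gas phase.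

With the shifts in hand, the barriers themselves come in the same order of levels. The barrier in electronic energy above the separated molecules in the gas phase, always with the saddle point and the minima on both sides as optimised at B3LYP-D3(BJ)/def2-SVP, comes to 9.5 kcal/mol at B3LYP-D3(BJ)/def2-SVP, 13.9 kcal/mol at M06-2X/6-311+G(d,p) and 15.0 kcal/mol at ωB97X-D/def2-SVP.

Now the reaction energies, in that order again. The overall step carries a -68.2 kcal/mol reaction energy in electronic energy between the separate, relaxed molecules of the two sides at B3LYP-D3(BJ)/def2-SVP in the gas phase. The first single-point level assigns it a -68.3 kcal/mol reaction energy in electronic energy between the separate, relaxed molecules of the two sides at M06-2X/6-311+G(d,p)//B3LYP-D3(BJ)/def2-SVP in the gas phase. The second assigns it a -72.8 kcal/mol reaction energy in electronic energy between the separate, relaxed molecules of the two sides at ωB97X-D/def2-SVP//B3LYP-D3(BJ)/def2-SVP in the gas phase. Outside that comparison, for steps of this kind the more reliable ωB97M-V/def2-TZVP puts the reaction energy about 10 kcal/mol higher than M06-2X/6-311+G(d,p) does, which would make it about -58 kcal/mol for this step. ωB97M-V/def2-TZVP also gives this step a barrier of 19.8 kcal/mol.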